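Which groups sit on the reacting atoms of `C[C:6](C#N)=[N+:2]=[N-:5].CN(C)C(=O)[C:4]#[N:8]>>CN(C)C(=O)[C:4]1=[N:8][N:5]=[N:2][C@@:6]1(C)C#N`? In the diazo compound, C6 carries a methyl group and a cyano group as well as its bond to N2, and the chain ends in N5. N2 bears the formal positive charge and N5 the formal negative one. In the other molecule, the cyano carbon C4 is bonded to the carbonyl carbon of a dimethylamide group, and the terminal nitrogen N8 is bonded to C4 alone.

The step drawn here, read from left to right, is a 1,3-dipolar cycloaddition of a diazo compound to a cyano group.

Which bonds change? Two bonds form: C6-C4 joins the two carbon atoms, and N5-N8 joins the two terminal nitrogen atoms. C6-N2 drops to a single bond, and C4-N8 drops to a double bond.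

What is new in the product `CN(C)C(=O)[C:4]1=[N:8][N:5]=[N:2][C@@:6]1(C)C#N`? It carries no formal charges, and a five-membered ring of C6, C4, N8, N5 and N2 closes. C6 now bears the methyl group, the cyano group, N2 and C4, and is a stereocentre. C4 bears the amide carbonyl carbon, C6 and N8.

The geometries come from B3LYP-D3(BJ)/def2-SVP; the barriers, electronic energies in the gas phase, count from the separated molecules. This step's barrier is 22.3 kcal/mol at B3LYP/def2-SVP and 13.8 kcal/mol at B3LYP-D3(BJ)/def2-SVP: it moves by -8.5 kcal/mol. The moves of 57 steps computed alike in its class have the median -6.8 kcal/mol; between -8.7 kcal/mol and -5.2 kcal/mol fall eight of ten moves: this step lies inside that span. The B3LYP-D3(BJ)/def2-SVP barrier of a next step computed alike is estimated from its B3LYP/def2-SVP barrier by adding the class's median, and 1.9 kcal/mol is the allowance: among the steps counted the allowance covered eight of ten or more. This step's own barriers, 22.3 kcal/mol at B3LYP/def2-SVP and 13.8 kcal/mol at B3LYP-D3(BJ)/def2-SVP, differ by 8.5 kcal/mol; the sum with the median is 15.5 kcal/mol, 1.7 kcal/mol the distance left: within the allowance. This step does not belong to the 57 steps counted.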